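How high is the barrier of the step drawn here, and what does its transition state look like, with one hydrogen held between carbon and oxygen? The reaction as drawn is `C[C:1]([O:2][C:5](=[O:8])N1CCC(=CC1)c1c2cc(ccc2n(S(=O)(=O)c2cc3c(cccc3)cn2)c1)OC)([CH3:4])C>>c1c(S(n2cc(C3=CCN([C:5]([OH:8])=[O:2])CC3)c3c2ccc(OC)c3)(=O)=O)ncc2c1cccc2.[CH2:4]=[C:1](C)C`.

This is a loss of isobutene from a tert-butyl carbamate.

The structures state what has to change. O8-H4 forms, while O2-C1 and C4-H4 break. The hydrogen H4 sits on C4 in the reactant and on O8 in the product. C4 is one of three methyl carbons on C1, and O2 links C1 to C5. O8 is the carbonyl oxygen on C5, and C5 also carries the ring nitrogen. The drawings ask for three further changes: C5-O8 becomes a single bond, C5-O2 turns into a double bond, and C1-C4 turns into a double bond.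

Throughout, bond orders are of Wiberg's kind, taken from GFN2-xTB. How far is H4 from C4 and from O8 in the transition structure? How much of O2-C1 remains there? And what bond orders do the three remaining bonds carry?

The computed structures give O2-C1 of length 1.46 Å at the reactant end of the path and C4-H4 measuring 1.09 Å at the start of the path; the forming bond appears with O8-H4 of length 0.98 Å at the product end of the path. Between these pictures stands a structure with lengths of 1.36 Å for O8-H4 and 2.12 Å for O2-C1 and 1.27 Å for C4-H4 in the transition structure. For that same structure the computation yields a bond order of 0.30 for O8-H4, a bond order of 0.25 for O2-C1 and a bond order of 0.53 for C4-H4. The carbonyl carbon C5 carries a bond order of 1.33 for C5-O8 and a bond order of 1.40 for C5-O2. The tert-butyl side has a bond order of 1.35 for C1-C4.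

What remains open is the energy of the step.

Both energies and geometries come from a neural network potential, OrbMol v2. The potential aims to copy ωB97M-V/def2-TZVPD. Each electronic energy includes a correction from a small network taught on related steps at the potential's target DFT level.

As for the height, gas-phase electronic energy is meant, measured from the path's first minimum. The calculation assigns this step a 43.1 kcal/mol barrier. Where do the products lie? The computed answer is an energy change of 10.6 kcal/mol from start to end of the path, where the products lie together as one complex. One starting conformer lies behind the barrier. The electronic energies include no zero-point energy, while a hydrogen moves in this step.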